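What did the forecaster have in front of it? It saw the structures, the bonds that change and what was asked. It saw no number of the calculation. I put down the same drawing: `[O:1]=[CH:3][C@H]1O[C@]1(C)CCC=C(C)C.C1[N:8]([C@H]([C:9](=O)[OH:10])CC1)[C:6]1=[CH:11]COCC1>>C(C=C(C)C)C[C@]1(C)[C@@H]([C@@H:3]([C@H:11]2/[C:6](CCOC2)=[N+:8]2/[C@@H](CCC2)[C:9]([O-:10])=O)[OH:1])O1`.

As drawn, the step is an addition of a proline enamine to an aldehyde.

I read the left side. C3 is the aldehyde carbon, double-bonded to O1, and it stands on the epoxide ring. C11 is a ring carbon, double-bonded to C6. C6 carries N8 of the proline ring. The acid group on that ring holds H10 on O10. Now the right side. C3 and C11 are joined. O1 carries the former H10. N8 bears the positive charge, and the carboxylate bears the negative one. I commit to the list: C3-C11 forms, O1-H10 forms, H10-O10 breaks.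

Now the forecaster's reasoning. The forecaster pictured one cyclic transition state. In it C11 would attack C3 and the acid would pass H10 to O1. Contact between the acid proton and O1 should give some activation in the reactants. The forecaster thought the epoxide oxygen would make the aldehyde more electrophilic. The enamine nitrogen should favour attack, but the ring oxygen should slightly reduce the nucleophilicity of C11. Attack should build up a charge separation that would find poor support in the gas phase. The proton transfer should offset much of this by neutralising the alkoxide as it forms. The forecaster inferred a figure for the barrier from this balance.

Then the geometry. The forecaster argued that a bare alkoxide and iminium pair would be very unfavourable in the gas phase. It concluded that C3-C11 should be substantially formed at the transition state. H10 should sit close to shared between the two oxygens, with H10-O10 stretched well beyond a normal acid bond. The forecaster assumed a figure for each of these two lengths.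

I take the energy question now. Both energies and geometries were computed with OrbMol v2, a neural network potential. Numbers mean gas-phase electronic energy, counted from the two partners' complex.

The step has a barrier of 12.6 kcal/mol. The blind forecast of 13.0 kcal/mol for the barrier turned out 0.4 kcal/mol too high. Only one starting conformer and arrangement of the partners was followed.

Comparing the two sides, I write down a -9.6 kcal/mol reaction energy, from the first minimum to the last.

Now the carbon skeleton. The optimised saddle point shows C3-C11 of length 1.99 Å at the transition state. The guess of 2.00 Å for C3-C11 was 0.01 Å too long. The product has a C3-C11 length of 1.57 Å at the product end.

I want to know how far each bond has changed. The bond orders are Wiberg values, taken from GFN2-xTB. For the carbon-carbon link the saddle point shows C3-C11 with a bond order of 0.42 at the saddle point. Around the enamine carbons and nitrogen I see C6-C11 with a bond order of 1.33 and N8-C6 with a bond order of 1.36. At the aldehyde and the acid group I see C3-O1 with a bond order of 1.44 and O10-C9 with a bond order of 1.24. For the two bonds to the proton I note O1-H10 with a bond order of 0.16 and H10-O10 with a bond order of 0.68.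

Last comes the proton itself. On the receiving oxygen the saddle point has O1-H10 of length 1.51 Å in the transition state, and the product has O1-H10 of length 0.98 Å at the path's product end. On the giving oxygen the reactant has H10-O10 at 0.98 Å at the path's reactant end. The saddle point has H10-O10 at 1.03 Å at the saddle. The guess of 1.22 Å for H10-O10 turned out 0.19 Å too long. The potential stands in for ωB97M-V with def2-TZVPD. One shift fitted to DFT on related steps lowered the energy of the saddle point by three tenths of a kcal/mol. Zero-point energy is missing from the electronic energies, and a hydrogen moves in this step.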